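`C(=O)(Nc1ccc([c:8]c1C)N(C[CH:7]=[CH2:4])C(c1cc(cc(c1)N1CCN(C)CC1)C(F)(F)F)=O)c1cnoc1C`

What does it cost to bring C8 onto C4? We write the reaction on the board: `C(=O)(Nc1ccc([c:8]c1C)N(C[CH:7]=[CH2:4])C(c1cc(cc(c1)N1CCN(C)CC1)C(F)(F)F)=O)c1cnoc1C>>N1(C)CCN(CC1)c1cc(C(F)(F)F)cc(c1)C(N1c2ccc(NC(=O)c3cnoc3C)c([c:8]2[CH2:4][CH:7]C1)C)=O`. This is a six-membered ring closure by an aryl radical onto an allyl group.

Let us read the left side slowly. C8 is the aryl carbon with the open valence. One of its ring neighbours bears a methyl group, and the other bears a nitrogen. That nitrogen also carries a carbonyl group and the allyl group, whose methylene carbon is bonded to C7. C7 is the inner alkene carbon, and C4 is the terminal one.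

Now the right side. C4-C8 forms, and the drawn structures show no bond that breaks. C4-C7 falls to a single bond, and C7 carries the open valence in the product. The new ring runs through C8, C4, C7, the methylene carbon, the nitrogen and the aryl carbon bearing it.

Two questions go on the board. How far apart do C4 and C8 stand at the saddle point? And how much of the change in C4-C7 shows there?

The computation returns a C4-C8 separation of 2.32 Å in the transition structure, with C4-C7 of length 1.35 Å at the saddle point. Beside that picture we put C4-C7 measuring 1.32 Å at the path's start. On the other side we write C4-C8 measuring 1.52 Å at the path's end, with a C4-C7 length of 1.49 Å at the product end.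

We turn to the energy, and one line comes first: gas-phase electronic energy is meant, counted from the reactant-side minimum. The neural network potential OrbMol v2 supplied the structures and energies.

So, our opening question: how high is the climb? Bringing C8 onto C4 costs a barrier that comes to 4.5 kcal/mol. And where does the product lie? For the whole step we write down a reaction energy that comes to -37.3 kcal/mol from start to end of the path. The path started from one starting conformer. The potential approximates ωB97M-V in def2-TZVPD.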